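The forecaster thought at once of the nitrogen on sulfur as the atom to watch. The step as drawn is `CC(=O)OCS(=O)(=O)[N:6]=[S@:1](C)[CH2:8][CH3:5]>>[CH2:5]=[CH2:8].CC(=O)OCS(=O)(=O)[NH:6][S:1]C`. As drawn, from left to right, this step is a syn elimination of a sulfilimine over five centres, the nitrogen taking the beta hydrogen, giving an alkene and a sulfenamide. Reading the left side, S1 carries three things: a methyl group, the ethyl group through C8, and N6, to which it is drawn with a double bond. N6 in turn carries the sulfonyl group, and the side chain of that group ends in the ester group. In the ethyl group C8 is joined to C5, and C5 bears H5. On the right side stand ethylene, made of C5 and C8, and a sulfenamide in which N6 holds the former H5 and is joined to S1 by a single bond. One bond forms, H5-N6, and two break, H5-C5 and C8-S1, while C5-C8 rises to a double bond.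

The forecaster pictured N6 as an internal base reaching for H5. It reasoned that C8-S1 would break in the same event. The forecaster compared the step with the elimination of a sulfoxide, with nitrogen in the role of the oxygen. It argued that nitrogen should be the better internal base and that this should make the step easier. The forecaster reasoned that the sulfonyl group would draw on the nitrogen lone pair and partly cancel that advantage. It also thought the neutral sulfenamide a reasonable leaving group. The forecaster assumed that the unactivated carbon-hydrogen bond of the ethyl group would give no help. It reasoned its way from that balance to a figure for the barrier. For the transition state the forecaster expected stretched lengths for both H5-C5 and C8-S1. Both bonds should be substantially but not fully broken, and the new carbon-carbon double bond should be only partly formed, so the transition state should be central rather than early or late.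

The height of the climb comes next. Barriers are counted from the minimum at the reactant end of the path; unless something else is named they are given in free energy (low modes after Grimme, 1 M), in the gas phase, at B3LYP-D3(BJ)/def2-SVP. For this step the calculation gives a barrier in free energy (low modes after Grimme, 1 M) above the minimum at the reactant end of the path at B3LYP-D3(BJ)/def2-SVP in the gas phase that comes to 20.5 kcal/mol. The blind forecast of 29.0 kcal/mol for the barrier in free energy (low modes after Grimme, 1 M) above the minimum at the reactant end of the path at B3LYP-D3(BJ)/def2-SVP in the gas phase came out 8.5 kcal/mol too high. The step as a whole comes to a -7.8 kcal/mol reaction energy in free energy (low modes after Grimme, 1 M) between the minima at the two ends of the path at B3LYP-D3(BJ)/def2-SVP in the gas phase.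

Now the geometry, starting with the carbon-hydrogen bond that has to break. The optimised structures have an H5-C5 distance of 1.10 Å at the reactant end of the path and an H5-C5 distance of 1.30 Å at the transition state. The forecast of 1.40 Å for H5-C5 came out 0.10 Å too long, which counts as a hit. On the sulfur side the computed path has a C8-S1 distance of 1.82 Å at the reactant end of the path and a C8-S1 distance of 2.41 Å at the transition state. The forecast of 2.35 Å for C8-S1 came out 0.06 Å too short, which counts as a hit. The nitrogen-hydrogen bond appears with an H5-N6 distance of 1.39 Å and then an H5-N6 distance of 1.02 Å at the product end of the path. The transition state also has an angle H5-C5-C8-S1 of -1° at the transition state, and it shows a single imaginary frequency of 1001i cm-1. Within that motion, H5-N6 makes up 53% of the stretching of the three forming and breaking bonds in the imaginary mode and H5-C5 makes up 46% of the stretching of the three forming and breaking bonds in the imaginary mode. For the sulfur bond, C8-S1 makes up 1% of the stretching of the three forming and breaking bonds in the imaginary mode.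

The electrons are the next thing to follow. By bond order is meant the Wiberg bond order in the IAO basis, by charge the IAO charge. The sulfur-nitrogen pair starts from S1 with a charge of 0.88 e at the reactant end of the path and N6 with a charge of -1.00 e. The same pair goes on to S1 with a charge of 0.53 e at the transition state and N6 with a charge of -0.84 e. Around the hydrogen in transit, the calculation has a bond order of 0.51 for H5-C5 and a bond order of 0.38 for H5-N6. Alongside these stand a bond order of 0.43 for C8-S1 and a bond order of 1.38 for C5-C8.

How far has each bond come? H5-N6 stands at 43% of its change in bond order, and H5-C5 stands at 47% of its change in bond order. C8-S1 stands at 54% of its change in bond order. H5-C5 and H5-N6 are about equally far along at the transition state, and along the path H5-C5 and H5-N6 change together. The three forming and breaking bonds have made 48% of their change in bond order on average at the transition state, with a synchronicity of 0.94 at the transition state. The path has a single stage. The blind forecast that the transition state would be central holds: the transition state is central. The def2-SVP basis is too small for the bonds of oxidised sulfur. On the same geometries the more reliable ωB97M-V/def2-TZVP puts this step's barrier 10.8 kcal/mol higher than B3LYP-D3(BJ)/def2-SVP does. ωB97M-V/def2-TZVP also gives this step a reaction energy of +0.2 kcal/mol in free energy.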